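How high is the barrier for `C/[N:5]=[C:8](\C)[O:7][c:3]1ccccc1-c1ccco1>>C[N:5]([C:8](C)=[O:7])[c:3]1ccccc1-c1ccco1`, how far does it depend on the kind of calculation, and what should I allow for on the next step of this sort?

Start with the bonds that have to be made and broken: C3-N5 forms and C3-O7 breaks. The step drawn here, read from left to right, is a Chapman rearrangement. Now take the reactant piece by piece. It is an aryl imidate, one molecule with no partner. The carbon C8 carries three things: a methyl group, the oxygen O7 by a single bond, and the nitrogen N5 by a double bond. N5 carries a methyl group of its own beside that double bond. O7 links C8 to C3, and C3 is one carbon of a benzene ring of six carbon atoms. The ring carbon next to C3 carries a furan ring, a five-membered ring joined through the carbon beside the furan oxygen. The other four carbons of the benzene ring carry hydrogen.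

The atoms that take part are therefore C3, O7, C8 and N5, and the aryl group passes from O7 to N5, the two atoms that flank C8. Along with the two bonds already named, O7-C8 rises to a double bond and C8-N5 drops to a single bond. The furan ring and the two methyl groups keep the atoms they are attached to. The product, `C[C:8](=[O:7])[N:5](C)[c:3]1ccccc1-c1ccco1`, is a tertiary amide: new in it are the C3-N5 bond and the carbonyl group at C8, with O7 bearing C8 alone and N5 bearing three carbons, namely C3, C8 and its methyl group.

On geometries from B3LYP-D3(BJ)/def2-SVP throughout: electronic energies in the gas phase, with barriers from the reactant at its lowest located minimum. The barrier of this step: 43.2 kcal/mol at M06-2X/def2-TZVP; 40.4 kcal/mol at ωB97M-V/def2-TZVP; the move, -2.8 kcal/mol. In its class, 117 steps computed alike, the same change comes to -3.1 kcal/mol in the median and to between -3.9 kcal/mol and -2.7 kcal/mol in eight of ten: this step lies inside that span. Add the class's median to a barrier at M06-2X/def2-TZVP: in eight of ten or more of these steps the sum lay within 0.8 kcal/mol of the barrier at ωB97M-V/def2-TZVP; on a next step of the class allow for as much. On this step itself 43.2 kcal/mol with the median added gives 40.1 kcal/mol, 0.3 kcal/mol from the 40.4 kcal/mol at ωB97M-V/def2-TZVP: within that allowance; with nothing added the two barriers lie 2.8 kcal/mol apart; this step is one of the 117 steps counted.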